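I start with the drawing: `C/[CH:2]=[CH:4]/[CH:8]=[CH2:1].O=C[C:6](Cl)=[CH2:5]>>C[C@@H:2]1[CH:4]=[CH:8][CH2:1][CH2:5][C@:6]1(Cl)C=O`. C2 carries a methyl group. C6 carries a chlorine and a formyl group. C1 and C5 are plain methylene ends. C4 and C8 are the inner carbons of the chain.

As drawn, from left to right, this step is a Diels-Alder reaction.

I commit to the bonds now. C1-C5 forms. C2-C6 forms. C5-C6 drops to a single bond. C1-C8 drops to a single bond. C4-C2 drops to a single bond. C8-C4 rises to a double bond. That leaves a six-membered ring with the chlorine and the formyl group on C6 and the methyl group on C2. The transition state I am following is endo, with the formyl group s-cis to the dienophile's reacting double bond, and its reacting atoms form a ring of six atoms.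

How high should the climb be? The forecaster reasoned that the aldehyde and the chlorine would activate the dienophile strongly. It reasoned that the two groups on C6 and the methyl group on C2 would make the forming ring tight. That tightness should push the barrier up. The forecaster judged that the activation would still keep the barrier in check.

And the end of the path? The forecaster reasoned that turning two pi bonds into two sigma bonds would release energy. It expected the quaternary centre on C6 to trim that gain.

Time for real energies. Energies are given in electronic energy at ωB97M-V/def2-TZVP//B3LYP-D3(BJ)/def2-SVP in the gas phase and a barrier is counted from the separated molecules, unless something else is named.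

Now the climb itself. The calculation gives a barrier of 13.9 kcal/mol at ωB97M-V/def2-TZVP//B3LYP-D3(BJ)/def2-SVP in the gas phase, in electronic energy, above the separated molecules. The blind forecast of 14.0 kcal/mol for the barrier in electronic energy above the separated molecules at ωB97M-V/def2-TZVP//B3LYP-D3(BJ)/def2-SVP in the gas phase proved 0.1 kcal/mol too high, which counts as a hit.

Next I keep the geometries fixed and change only the method. Side by side, with the saddle point and the minima on both sides kept as optimised at B3LYP-D3(BJ)/def2-SVP, the barrier in electronic energy above the separated molecules in the gas phase comes to 5.9 kcal/mol at B3LYP-D3(BJ)/def2-SVP, 9.5 kcal/mol at M06-2X/6-31G(d), 12.5 kcal/mol at M06-2X/def2-TZVP, 14.0 kcal/mol at ωB97X-D/def2-TZVP and 13.9 kcal/mol at ωB97M-V/def2-TZVP.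

I take each step away from the geometry's own level singly. From B3LYP-D3(BJ)/def2-SVP to M06-2X/6-31G(d)//B3LYP-D3(BJ)/def2-SVP the barrier, counted from the separated molecules, rises by 3.6 kcal/mol; both barriers are in electronic energy in the gas phase. Next on my list, from B3LYP-D3(BJ)/def2-SVP to M06-2X/def2-TZVP//B3LYP-D3(BJ)/def2-SVP the barrier, counted from the separated molecules, rises by 6.6 kcal/mol; both barriers are in electronic energy in the gas phase. For the remaining functional of this comparison, from B3LYP-D3(BJ)/def2-SVP to ωB97X-D/def2-TZVP//B3LYP-D3(BJ)/def2-SVP the barrier, counted from the separated molecules, rises by 8.1 kcal/mol; both barriers are in electronic energy in the gas phase.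

Four solvent checks remain, and I go through them in turn. The barrier, counted from the separated molecules, moves by 0.8 kcal/mol on the way from the gas phase into a conductor-like polarizable continuum model of acetonitrile, at B3LYP-D3(BJ)/def2-SVP, in electronic energy: the two values count as about the same. Same solvent, second model: the barrier, counted from the separated molecules, moves by 1.0 kcal/mol on the way from the gas phase into the SMD (solvation model based on density) continuum model of acetonitrile, at B3LYP-D3(BJ)/def2-SVP, in electronic energy: the two values count as about the same. Now the other solvent: the barrier, counted from the separated molecules, moves by 0.4 kcal/mol on the way from the gas phase into a conductor-like polarizable continuum model of toluene, at B3LYP-D3(BJ)/def2-SVP, in electronic energy: the two values count as about the same. Its second model: the barrier, counted from the separated molecules, moves by 0.3 kcal/mol on the way from the gas phase into the SMD (solvation model based on density) continuum model of toluene, at B3LYP-D3(BJ)/def2-SVP, in electronic energy: the two values count as about the same.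

Where does the step lead? The path reaches a reaction energy of -38.7 kcal/mol at ωB97M-V/def2-TZVP//B3LYP-D3(BJ)/def2-SVP in the gas phase, in electronic energy, between the minima at the two ends of the path. The geometry's own method gives a reaction energy of -34.5 kcal/mol at B3LYP-D3(BJ)/def2-SVP in the gas phase, in electronic energy, between the minima at the two ends of the path. I also find a reaction energy of -46.3 kcal/mol at ωB97M-V/def2-TZVP//B3LYP-D3(BJ)/def2-SVP in the gas phase, in electronic energy, between the separate, relaxed molecules of the two sides. The blind forecast of -34.0 kcal/mol for the reaction energy in electronic energy between the separate, relaxed molecules of the two sides at ωB97M-V/def2-TZVP//B3LYP-D3(BJ)/def2-SVP in the gas phase proved 12.3 kcal/mol too high.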